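What could the forecaster see, and what was hidden from it? It saw the two drawn molecules, the product, and the list of bonds that change. It saw no energy, no distance and no bond order. The reaction is `C=[C:7]=[C:5]=O.C/[CH:1]=[CH:6]\C>>C=[C:7]1[C:5](=O)[CH:6](C)[CH:1]1C`, and partner A is `C/[CH:1]=[CH:6]\C`, which bears C1 and C6, and partner B is `C=[C:7]=[C:5]=O`, which bears C5 and C7. Two new bonds close a ring of four atoms: C6-C5 forms, and C1-C7 forms. In the drawn product the ring bears a carbonyl group at C5 and a methylene group outside the ring at C7.

Which of the two new bonds would be the more developed one at the saddle point? The forecaster reasoned that the oxygen on C5 would leave that carbon as the site open to attack by the alkene's double bond. It therefore expected a short C6-C5 contact, though one still stretched beyond a finished bond. It expected C1-C7 to stay long and to close only as the geometry relaxed toward the ring. How high should the climb be? The forecaster thought that the two methyl groups would make the alkene a readier attacker, and that the methylene end beyond C7 could spread the developing charge. It also expected a price for building a small ring through a compact approach. Weighing one short contact against one long one, the forecaster judged that the transition state would lie midway between complex and product.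

What must be known to test the geometry? The two distances at the saddle point: the calculation gives 1.79 Å for C6-C5 and 2.53 Å for C1-C7 at the transition state. How much bonding do these distances carry? That needs a definition: the charges are IAO charges and the bond orders are of Wiberg's kind, in the IAO basis, at B3LYP-D3(BJ)/def2-SVP. On that footing, the bond order of C6-C5 at the transition state, 0.56, is larger than that of C1-C7, 0.24. As a share of the whole change, C6-C5 has covered 59% of the way to its product bond order at the transition state, while C1-C7 has covered 24% of the way to its product bond order. What does the motion across the saddle consist of? The calculation finds a single imaginary frequency of 326i cm-1, and C6-C5 makes up 87% of the stretching of the two forming bonds in the imaginary mode. Is there a resting point between the two closures? According to the calculation, along the path the bonds change in one stage.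

Now the height, which needs a convention: what follows is electronic energy at ωB97M-V/def2-TZVP on geometries from B3LYP-D3(BJ)/def2-SVP in the gas phase wherever nothing else is named, with each barrier counted from the complex of the two partners. The calculation gives a barrier of 18.7 kcal/mol in electronic energy above the complex of the two partners at ωB97M-V/def2-TZVP//B3LYP-D3(BJ)/def2-SVP in the gas phase. What lies at the other end is a reaction energy of -43.2 kcal/mol in electronic energy between the minima at the two ends of the path at ωB97M-V/def2-TZVP//B3LYP-D3(BJ)/def2-SVP in the gas phase.

What became of each guess? On the contact at the carbonyl carbon: the blind forecast of 1.85 Å for C6-C5 at the transition state came out 0.06 Å too long, which counts as a hit. On the contact at the neighbouring cumulene carbon: the forecast of 2.50 Å for C1-C7 came out 0.03 Å too short, which counts as a hit. On the place of the saddle point along the path: the blind forecast that the transition state would be central holds: this is a central transition state. On the height: the blind forecast of 24.0 kcal/mol for the barrier in electronic energy above the complex of the two partners at ωB97M-V/def2-TZVP//B3LYP-D3(BJ)/def2-SVP in the gas phase came out 5.3 kcal/mol too high.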